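`C=CC[N+:5](=[CH2:4])[O-:9].FC(F)(F)C(F)(F)[CH:1]=[CH2:7]`

Let us put the bonds on the board. Two bonds have to be made: C4-C7 forms and O9-C1 forms. Nothing is broken outright. In the drawn structures C4-N5 drops to a single bond, and C7-C1 drops to a single bond as well.

Now the two molecules. One is `C=CC[N+:5](=[CH2:4])[O-:9]`, with a positive formal charge on N5, a negative one on O9, a methylene end at C4 and an allyl group on nitrogen. Its companion is `FC(F)(F)C(F)(F)[CH:1]=[CH2:7]`, a terminal alkene whose inner carbon C1 carries the pentafluoroethyl group, while C7 is the methylene end. The product is `C=CC[N:5]1[CH2:4][CH2:7][C@H:1](C(F)(F)C(F)(F)F)[O:9]1`. We read off its ring atom by atom: N5, C4, C7, C1, O9, and back to N5. That is a five-membered ring, with the fluorinated chain on the carbon next to oxygen. At the saddle point the reacting atoms form a ring of five atoms too, and the arrangement is the exo one.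

What do we want to know? How do the distances between the bonding atoms stand on the way up, and what does the energy do there? Where along the path does the transition state lie? Do the bonds change in one go or in separate phases? How high is the barrier, and where does the path end?

We need conventions for the walk along the path. For energies, the level is B3LYP-D3(BJ)/def2-SVP in the gas phase and the energies are given in electronic energy, unless something else is named; a barrier is counted from the complex of the two partners. For bonding, the bond orders are of Wiberg's kind, in the IAO basis.

We start on the reactant side and look at the two gaps that have to close, carbon to carbon and oxygen to carbon. In the calculation, 24% into the stretch of the path in which the bonds change, the electronic energy at B3LYP-D3(BJ)/def2-SVP in the gas phase stands at 7.0 kcal/mol above the complex of the two partners; C4-C7 is 2.48 Å long (bond order 0.15), O9-C1 is 2.38 Å long (0.13).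

Next we ask for the top of the hill. On its location, the transition state comes at 46% of the stretch of the path in which the bonds change. As for its character, judged by how far the bond changes have come, the transition state is early. The height of that point is a barrier in electronic energy above the complex of the two partners at B3LYP-D3(BJ)/def2-SVP in the gas phase that comes to 10.4 kcal/mol. Single-point refinement on the same geometry yields a barrier in electronic energy above the complex of the two partners at ωB97M-V/def2-TZVP//B3LYP-D3(BJ)/def2-SVP in the gas phase that comes to 13.7 kcal/mol.

And the manner of the change? Over the whole course, along the path the bonds change in one stage. For each new bond we can also mark a midpoint of its own: C4-C7 is half changed at 52% of the stretch of the path in which the bonds change, and O9-C1 is half changed at 62% of that stretch.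

What remains is the product end. There we look at the same two contacts again, now as ring bonds of the heterocycle, and at the energy beside them. At that end of the computed path, 98% into the stretch of the path in which the bonds change, the electronic energy at B3LYP-D3(BJ)/def2-SVP in the gas phase stands at 18.7 kcal/mol below the complex of the two partners; C4-C7 is 1.56 Å long (bond order 0.96), O9-C1 is 1.61 Å long (0.86).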